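In `CC(C)(C1CCC1)[S@H+:3][SiH2-:1]>>CC(C)(C1CCC1)[S:3][SiH3:1]` the Si1-H3 bond has to be made and the S3-H3 bond has to be broken. As drawn, from left to right, this step is a shift of a hydrogen from sulfur to silicon in the Lewis adduct of a silylene with a single thiol molecule, the second half of the insertion into the S-H bond, computed in the gas phase. The reactant `CC(C)([SH+:3][SiH2-:1])C1CCC1` is drawn with formal charges on two neighbouring atoms. S3 carries the positive charge and has three bonds: one to H3, one to Si1 and one to a quaternary carbon. That carbon bears two methyl groups and a cyclobutyl group, whose ring has four carbon atoms. Si1 carries the negative charge and also has three bonds: one to S3 and two to hydrogen atoms. In the product `CC(C)([S:3][SiH3:1])C1CCC1` the new Si1-H3 bond gives Si1 three hydrogen atoms, and S3 now bears two bonds, to Si1 and to the quaternary carbon. Both formal charges are gone, and the product is drawn as a neutral molecule. Harmonic frequencies, geometries and energies all come from B3LYP-D3(BJ)/def2-SVP; an ideal gas, 1 atm, 298.15 K; both barriers are heights above the reactant at its lowest located minimum; throughout this class one molecule passes through the saddle point. Three terms lead from the electronic barrier to the free energy of activation: zero-point energy, thermal enthalpy, and minus the temperature times the entropy, each as a change. The correction of -2.0 kcal/mol carries this step's electronic barrier, 18.1 kcal/mol, to the barrier in free energy, 16.1 kcal/mol. 141 steps counted for the class: a median correction of -2.2 kcal/mol, four in five between -2.8 kcal/mol and -1.7 kcal/mol; this step's correction lies inside that range. For a further step of the class: its electronic barrier less 2.2 kcal/mol, margin 0.6 kcal/mol: enough in at least four of five counted steps. What the median correction gives here, 15.9 kcal/mol, misses the computed 16.1 kcal/mol by 0.2 kcal/mol: inside the margin.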